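Which bonds are made and which are broken in `CS[C@@H]1C[C@:1]2(C)[N:7]=[CH:4][C@H:6]1[N:3]=[N:2]2>>CS[C@@H]1C[C:1](C)=[N:7][CH:4]=[CH:6]1.[N:3]#[N:2]`, and what is each molecule on its two sides?

The step drawn here, read from left to right, is a retro-Diels-Alder loss of dinitrogen from the bicyclic adduct of an azine and an alkene.

C1-N2 and N3-C6 break, and no pair of atoms that stands unbonded in the adduct becomes bonded. The reactant is a bicycle with C1 and C6 as its bridgeheads, joined by three bridges of two atoms each. One bridge is N2 and N3, drawn with a double bond between them. The second is N7 and C4, also drawn with a double bond between them. The third is a methylene carbon and a carbon bearing a methylthio group. C1 carries a methyl group and binds N2, N7 and the methylene carbon. C6 carries one hydrogen and binds N3, C4 and the sulfur-bearing carbon. C4 carries one hydrogen, and N7 carries none.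

Two molecules stand on the product side. One is dinitrogen, made of N2 and N3 and drawn with a triple bond. The other is a six-membered ring of N7 and five carbons, with the methyl group on C1. In this ring C1-N7 rises to a double bond, C6-C4 rises to a double bond, and C4-N7 drops to a single bond.

The energies are electronic, in the gas phase; one set of geometries, optimised at B3LYP-D3(BJ)/def2-SVP, serves both levels; each reaction energy is taken between the separate, relaxed molecules of the two sides. This step's reaction energy reads -39.1 kcal/mol at B3LYP/def2-SVP and -35.2 kcal/mol at B3LYP-D3(BJ)/def2-SVP; that is a shift of +3.9 kcal/mol. Over 538 counted steps of this class, the same change of level shifts the reaction energy by +5.4 kcal/mol in the median, by +4.8 kcal/mol to +5.9 kcal/mol in eight of ten; this step, one of those counted, lies under that span. On a further step of the class, the reaction energy at B3LYP-D3(BJ)/def2-SVP is estimated as the one at B3LYP/def2-SVP plus 5.4 kcal/mol, allowing 0.6 kcal/mol, that span's farthest reach from its median; the margin tells how well the one level can stand in for the other in this class, not how accurate either is. Applied to this step, the rule turns -39.1 kcal/mol into -33.7 kcal/mol (plus 5.4 kcal/mol), against -35.2 kcal/mol at B3LYP-D3(BJ)/def2-SVP; the two values lie 1.5 kcal/mol apart, outside the margin.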